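How high is the barrier for acetylene adding across this ring, and what should I allow for on a next step of its kind?

Look at what sits on the reacting atoms in `COC(=O)C[c:6]1[n:9][n:2][cH:5][n:8][n:4]1.[CH:11]#[CH:1]>>COC(=O)C[C@@:6]12[N:9]=[N:2][C@@H:5]([N:8]=[N:4]1)[CH:1]=[CH:11]2`. C6 carries a methylene group that leads on to a methyl ester, and C5 carries a hydrogen. The step drawn here, read from left to right, is a Diels-Alder reaction of an azine with an alkyne.

The azine `COC(=O)C[c:6]1[n:9][n:2][cH:5][n:8][n:4]1` is a six-membered ring of two carbons and four nitrogens, with N9 and N2 linking C6 to C5 along one side and N4 and N8 along the other. The alkyne `[CH:11]#[CH:1]` is acetylene, with one hydrogen on each of C1 and C11. Two bonds form: C6-C11 and C5-C1. C11-C1 drops to a double bond. Each of C6-N4, C6-N9, N8-C5 and N2-C5 drops to a single bond, while N4-N8 rises to a double bond and N9-N2 rises to a double bond. New in the product is a two-carbon bridge between C5 and C6: C6 now bears the ester side chain, C11 and two nitrogens, and C5 bears its hydrogen, C1 and two nitrogens.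

Barriers from the separated molecules, in electronic energy, in the gas phase, on geometries optimised at B3LYP-D3(BJ)/def2-SVP. +5.2 kcal/mol: by so much this step's barrier moves from B3LYP-D3(BJ)/def2-SVP, 11.1 kcal/mol, to ωB97M-V/def2-TZVP, 16.3 kcal/mol. Computed alike, 182 steps of its class show a median move of +4.5 kcal/mol; eight of ten are found in the span from +3.6 kcal/mol to +5.9 kcal/mol: this step lies inside that span. Take what B3LYP-D3(BJ)/def2-SVP gives for the barrier of a next step computed alike, add the class's median, and the result estimates the ωB97M-V/def2-TZVP barrier within an allowance of 1.4 kcal/mol: the sum lay that near in eight of ten or more of the steps counted. With no median added, this step's two barriers, 11.1 kcal/mol and 16.3 kcal/mol, are 5.2 kcal/mol apart; the sum with the median, 15.6 kcal/mol, is 0.7 kcal/mol off, within the allowance. This step is one of the 182 steps counted.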